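`CC(C)/[CH:9]=[N+:2](/C)[CH2-:7].Br[C:4]#[CH:1]`

The question is which quantity changes along with the barrier when the group on C4 of a terminal alkyne is varied in its ring closure with one azomethine ylide.

In the ylide `CC(C)/[CH:9]=[N+:2](/C)[CH2-:7]`, C9 carries one hydrogen and an isopropyl group, N2 carries a methyl group, and C7 is a methylene end with a formal negative charge beside the formally positive N2. In the alkyne `Br[C:4]#[CH:1]`, C1 carries hydrogen and C4 carries bromine. The reaction is the same in all five members, and for the bromo member it is drawn as `CC(C)/[CH:9]=[N+:2](/C)[CH2-:7].Br[C:4]#[CH:1]>>CC(C)[C@@H:9]1[N:2](C)[CH2:7][CH:1]=[C:4]1Br`. C9-C4 forms and C7-C1 forms, so two bonds form, and the atoms C9, N2, C7, C1 and C4 make a ring of five atoms at the transition state. The product `CC(C)[C@H:9]1[C:4](Br)=[CH:1][CH2:7][N:2]1C` has C9-N2 drawn as a single bond and C4-C1 drawn as a double bond.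

Only the alkyne differs from member to member: `[CH:1]#[C:4]Br` in the bromo member, `[CH:1]#[C:4]CO` in the hydroxymethyl member, `[CH:1]#[C:4]Cl` in the chloro member, `[CH:1]#[C:4]SC` in the methylthio member and `[CH:1]#[C:4]C` in the methyl member. In every member the varied group stands directly on a reacting atom, the carbon that bonds to C9. In the product it sits on the ring atom next to the one bearing the isopropyl group. Grouped by the atom bonded to C4, the bromo and chloro members have a halogen, the methylthio member has sulfur, and the hydroxymethyl and methyl members have carbon. In the hydroxymethyl member the oxygen stands one carbon away from C4.

The forecaster reasoned that the barrier would depend mainly on how well the group on C4 could take up charge at that carbon. The forecaster expected that the bromo member would have the lowest barrier because bromine should be the most polarizable group and the weakest lone-pair donor. The methylthio member should come next because its soft sulfur should be nearly as good. The chloro member should stand behind it because stronger lone-pair donation should partly cancel the inductive pull of chlorine. The two members with carbon on C4 should have the highest barriers because they should leave the alkyne electron-rich. The hydroxymethyl member should stay below the methyl member because its oxygen should withdraw inductively.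

The setting, unless another is named: electronic energy, ωB97M-V/def2-TZVP//B3LYP-D3(BJ)/def2-SVP, the gas phase, with a barrier measured from the separated molecules. The blind forecast that the barriers would rise in the order the bromo member, the methylthio member, the chloro member, the hydroxymethyl member and the methyl member does not hold: in rising order of the barrier in electronic energy above the separated molecules at ωB97M-V/def2-TZVP//B3LYP-D3(BJ)/def2-SVP in the gas phase: the methylthio member, -3.4 kcal/mol; the bromo member, -1.0 kcal/mol, and the hydroxymethyl member, -0.4 kcal/mol, and the chloro member, -0.2 kcal/mol, about the same; the methyl member, 3.7 kcal/mol. These values span a range of 7.1 kcal/mol between the lowest and the highest value of the barrier in electronic energy above the separated molecules at ωB97M-V/def2-TZVP//B3LYP-D3(BJ)/def2-SVP in the gas phase in the series.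

Take the reaction energy. In rising order of the reaction energy in electronic energy between the separate, relaxed molecules of the two sides at ωB97M-V/def2-TZVP//B3LYP-D3(BJ)/def2-SVP in the gas phase: the chloro member, -94.6 kcal/mol, and the bromo member, -93.8 kcal/mol, about the same; the methylthio member, -89.7 kcal/mol; the hydroxymethyl member, -88.6 kcal/mol; the methyl member, -85.8 kcal/mol. Does the reaction energy go along with the barrier here? Among the five members, in five of the seven pairs that differ in both, the lower barrier in electronic energy above the separated molecules at ωB97M-V/def2-TZVP//B3LYP-D3(BJ)/def2-SVP in the gas phase goes with the lower reaction energy between the separate, relaxed molecules of the two sides, in the other two with the higher: the two do not go one way together.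

By bond order is meant the Wiberg bond order in the IAO basis, at B3LYP-D3(BJ)/def2-SVP. How far have the two new bonds come at the saddle point? The transition state is early in all five members. For the two members with a halogen on C4, on average the two forming bonds stand at 14% of their change in bond order at the transition state of the bromo member, and on average the two forming bonds stand at 15% of their change in bond order at the transition state of the chloro member. For the two members with carbon on C4, on average the two forming bonds stand at 18% of their change in bond order at the transition state of the hydroxymethyl member, and on average the two forming bonds stand at 20% of their change in bond order at the transition state of the methyl member. With sulfur on C4, on average the two forming bonds stand at 15% of their change in bond order at the transition state of the methylthio member.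

How evenly do the two bonds change? The optimised structures carry a synchronicity of 0.98 at the transition state of the bromo member and a synchronicity of 0.97 at the transition state of the chloro member. The remaining structures carry a synchronicity of 0.94 at the transition state of the methyl member, a synchronicity of 0.90 at the transition state of the hydroxymethyl member and a synchronicity of 0.81 at the transition state of the methylthio member. C9-C4 and C7-C1 are about equally far along at the transition state of the bromo member, and C9-C4 and C7-C1 are about equally far along at the transition state of the chloro member. C7-C1 and C9-C4 are about equally far along at the transition state of the methyl member, and at the transition state of the hydroxymethyl member, C7-C1 and C9-C4 are about equally far along.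

Now the distance C7-C1 at the transition state. In rising order of the length of C7-C1 at the transition state: the methyl member, 2.44 Å, and the hydroxymethyl member, 2.46 Å, and the methylthio member, 2.46 Å, about the same; the chloro member, 2.66 Å, and the bromo member, 2.68 Å, about the same. Does this distance go along with the barrier? Among the five members, in two of the four pairs that differ in both, the lower barrier in electronic energy above the separated molecules at ωB97M-V/def2-TZVP//B3LYP-D3(BJ)/def2-SVP in the gas phase goes with the shorter C7-C1 distance at the transition state, in the other two with the longer: the two do not go one way together; in three further pairs the barrier differs though that distance does not.

The other new bond is C9-C4. In rising order of the length of C9-C4 at the transition state: the chloro member, 2.56 Å, and the methyl member, 2.56 Å, about the same; the hydroxymethyl member, 2.60 Å, and the bromo member, 2.61 Å, about the same; the methylthio member, 2.67 Å. And does the distance C9-C4 go along with the barrier? Among the five members, in every pair that differs in both, the lower barrier in electronic energy above the separated molecules at ωB97M-V/def2-TZVP//B3LYP-D3(BJ)/def2-SVP in the gas phase goes with the longer C9-C4 distance at the transition state; in one further pair the barrier differs though that distance does not.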